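Here is today's problem. Take the step `CO[C@@H:6]1[C@H](C)C[CH2:8]1>>CO[C:6]1=[CH:8]C[C@H]1C.[H][H]`, in which a methoxy-substituted cyclobutane gives a cyclobutene and dihydrogen. Unless something else is named, an energy here is an electronic energy at ωB97X-D3/def2-TZVP in the gas phase, and a barrier is counted from the reactant as the data set optimised it. The energies at ωB97X-D3/def2-TZVP are those of the data set of Grambow, Pattanaik and Green; the set checked that the motion of the imaginary mode fits the bonds that change and reports no path followed down from the saddle point; bond orders, charges and any energy named at B3LYP-D3(BJ)/def2-SVP are ours, on the data set's geometries. How high is the barrier, and which is further along at the transition state, C6-H6 or H6-H8?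

Begin with the structures. In the reactant `CO[C@H:6]1[CH2:8]C[C@H]1C` you see a four-membered carbon ring. C6 carries the methoxy group and the hydrogen H6. Its ring neighbour C8 is a methylene carbon, and H8 is one of its hydrogens. On the product side you find `CO[C:6]1=[CH:8]C[C@H]1C` and `[H][H]`. Which bonds change? C6-H6 breaks, C8-H8 breaks, and H6-H8 forms. C6-C8 rises to a double bond.

What kind of transition state does that ask for? The two carbons are neighbours and the two hydrogens bond to each other, so the reacting atoms C6, H6, H8 and C8 form a ring of four atoms.

Now you have something to settle. How stretched is each bond to hydrogen at the saddle point? The reactant has C6-H6 measuring 1.10 Å in the reactant as the data set optimised it and C8-H8 measuring 1.09 Å. At the saddle point the calculation gives 1.18 Å for H6-H8 and 1.72 Å for C6-H6 and 1.40 Å for C8-H8 at the transition state. For scale, the calculation gives H6-H8 measuring 0.75 Å in the products as the data set optimised them together.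

Lengths are one measure; how far has each bond come in bond order? A word on terms: by bond order is meant the Wiberg bond order in the IAO basis, by charge the IAO charge, at B3LYP-D3(BJ)/def2-SVP on the data set's geometries. For the two breaking bonds the calculation finds that C6-H6 has made 74% of its change in bond order at the transition state, and C8-H8 has made 69% of its change in bond order. And the new bond between the hydrogens? Here H6-H8 has made 22% of its change in bond order. That answers your second question: at the transition state, H6-H8 is less advanced than C6-H6.

Do the two hydrogens carry like charges at the saddle point? The calculation puts -0.31 e on H6 at the transition state and 0.25 e on H8.

Is the motion at the saddle point one of hydrogen atoms? What the calculation offers on this is a single imaginary frequency of 2315i cm-1.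

What remains is the height. For the climb the calculation gives a barrier of 113.4 kcal/mol in electronic energy at ωB97X-D3/def2-TZVP in the gas phase (above the reactant as the data set optimised it). And where does the product side lie? The calculation gives a reaction energy of 33.9 kcal/mol in electronic energy at ωB97X-D3/def2-TZVP in the gas phase (between the two sides as the data set optimised them). For the way back, adding dihydrogen to the ring double bond, it gives a reverse barrier of 79.5 kcal/mol in electronic energy at ωB97X-D3/def2-TZVP in the gas phase (above the products as the data set optimised them together, as one complex).

Answer: a barrier of 113.4 kcal/mol in electronic energy at ωB97X-D3/def2-TZVP in the gas phase (above the reactant as the data set optimised it); C6-H6 further along than H6-H8 at the transition state.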